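`CCC(=O)[C:8]1=[CH:6][O:5][C:7]1(C)C>>CCC(=O)[C:8]([CH:6]=[O:5])=[C:7](C)C`

`C[C:7]1(C)[O:5][CH:6]=[C:8]1C(F)F>>C[C:7](C)=[C:8](C(F)F)[CH:6]=[O:5]`

The pair shown is made of two reactions of a single class: from left to right as drawn, a four-electron ring opening of a 2H-oxete each time.

The single change between the two structures is the group on C8: a propanoyl group in the propanoyl member, a difluoromethyl group in the difluoromethyl member. The left-hand side of each reaction is a four-membered ring of C6, O5, C7 and C8, closed by the O5-C7 bond and holding a double bond between C6 and C8. The right-hand side of each reaction is an open chain, in which C6 is an aldehyde carbon and C8 is joined to C7 by a double bond. The O5-C7 bond breaks, and no ring remains. The O5-C6 bond rises to a double bond. The C8-C7 bond rises to a double bond. The C6-C8 bond drops to a single bond. The varied group sits directly on C8, an atom whose bonds change, on both sides of both reactions. On the left-hand side it is attached to the ring at C8; on the right-hand side it shares C8 with the aldehyde carbon C6 and the double bond to C7. In the propanoyl member the atom joined to C8 is a carbonyl carbon bearing an ethyl group; in the difluoromethyl member it is a carbon bearing two fluorines and one hydrogen.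

The level B3LYP-D3(BJ)/def2-SVP and electronic energy are common to the four reaction energies; for both members the reaction energy is taken between the reactant and the product, each at its lowest located minimum, right-hand side less left-hand side; lower means further towards the negative; at 1.0 kcal/mol or less apart, two reaction energies are too close to call; the same structures, those optimised in the gas phase, are used in both media.

Taken in the gas phase, the reaction energy is -16.0 kcal/mol in the propanoyl member's case and -23.0 kcal/mol in the difluoromethyl member's: a difference of 7.0 kcal/mol, and the difluoromethyl member lies lower.

The propanoyl member's reaction energy in a conductor-like polarizable continuum model of toluene amounts to -16.5 kcal/mol, the difluoromethyl member's to -23.7 kcal/mol: a difference of 7.2 kcal/mol, and the difluoromethyl member lies lower.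

The difluoromethyl member's reaction energy less the propanoyl member's equals the energy of an exchange on paper, in which the difluoromethyl member's reaction runs forwards and the propanoyl member's backwards.

Between the gas phase and the conductor-like model of toluene the shifts in reaction energy are -0.5 kcal/mol for the propanoyl member, -0.7 kcal/mol for the difluoromethyl member; the difference was -7.0 kcal/mol and becomes -7.2 kcal/mol: a change of 0.2 kcal/mol.

From 264 reactions of this class 368 pairs were formed and counted: a pair's difference changes by a median of 0.3 kcal/mol, against 0.5 kcal/mol for a reaction energy alone, both as sizes; in eight pairs out of ten the change is 0.6 kcal/mol or less; of 303 pairs with a lower member in the gas phase, that member is still the lower in the conductor-like model of toluene in 295, the other one in none, and the call is too close in 8; this pair is part of that count.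

On a further pair from this class, carry the difference in the gas phase over unchanged; eight times out of ten the difference in the conductor-like model of toluene lies within 0.6 kcal/mol of that; the lower member stays the lower in 295 of 303 pairs that can be ranked; one reaction energy alone shifts by 0.5 kcal/mol in the median, more than the 0.3 kcal/mol of a difference but short of double; whether the continuum model is right in itself, these counts do not say.

Held against that rule, this pair's difference changes by 0.2 kcal/mol, within the rule's 0.6 kcal/mol; the ranking is the same both times: the difluoromethyl member lies lower in the gas phase and in the conductor-like model of toluene.

How often such an estimate holds was counted on some computed cases of the class; for further cases it may hold less often.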